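In `[CH:4]#[N+:8][CH2-:7].c1cc([C:9]#[CH:3])ccn1>>c1cc([C:9]2=[CH:3][CH:4]=[N:8][CH2:7]2)ccn1` the bonds to make are C4-C3 and C7-C9, and no bond breaks outright. As drawn, from left to right, this step is a 1,3-dipolar cycloaddition of a nitrile ylide to an alkyne.

Note to self, who is who. `[CH:4]#[N+:8][CH2-:7]` is the ylide, a chain of three heavy atoms: C4, a carbon with one hydrogen, triply bonded to N8; N8, with the formal plus charge; and C7, a methylene end with the formal minus charge, singly bonded to N8. Both ends of that chain are carbon. `[CH:3]#[C:9]c1ccncc1` is the alkyne: C3 is the terminal carbon with its one hydrogen, C9 the internal carbon, and C9 carries a pyridine ring, attached at the ring carbon opposite the ring nitrogen. That six-membered ring has none of the bonds that change as drawn. The alkyne has a single substituent, so its two carbons differ, and the pairing needs care: C4, the hydrogen-bearing end of the ylide, bonds to C3, the hydrogen-bearing end of the alkyne, and the methylene end C7 bonds to C9, the carbon with the pyridine ring.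

Product, `[CH:4]1=[N:8][CH2:7][C:9](c2ccncc2)=[CH:3]1`: what is new is a five-membered ring of C9, C3, C4, N8 and C7, closed by the two new bonds. C3-C9, a triple bond in the alkyne, is a double bond in the ring, and C4 and N8, triply bonded in the ylide, are doubly bonded there. C7 is now a methylene carbon between N8 and C9, and the product is drawn neutral.

Counted from the separated molecules: electronic energies, gas phase, geometries from B3LYP-D3(BJ)/def2-SVP throughout. The barrier of this step: 7.2 kcal/mol at M06-2X/def2-TZVP; 7.2 kcal/mol at ωB97M-V/def2-TZVP; the move, 0.0 kcal/mol. The 50 steps of its class computed alike show -0.3 kcal/mol in the median for that change, eight of ten between -0.8 kcal/mol and +0.2 kcal/mol: this step lies inside that span. The class's median move, -0.3 kcal/mol, is small: what counts on a next step of this class computed alike is the allowance: the barrier at M06-2X/def2-TZVP with the median added came within 0.5 kcal/mol of the barrier at ωB97M-V/def2-TZVP in eight of ten or more of these steps. For this step the sum is 6.9 kcal/mol and the barrier at ωB97M-V/def2-TZVP 7.2 kcal/mol: 0.3 kcal/mol apart, within the allowance; with nothing added the two barriers lie 0.0 kcal/mol apart; this step is itself among the 50 steps counted.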